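What stands on the reacting atoms? Start with the drawing: `[C:8](#[CH:4])/C=C\CCCC/C=C\C#CC#CCCC/C=C\C#CCO.C1CCCCC1[N:5]=[N+:2]=[N-:6]>>[n:5]1([cH:4][c:8](/C=C\CCCC/C=C\C#CC#CCCC/C=C\C#CCO)[n:6][n:2]1)C1CCCCC1`. C4 is the terminal alkyne carbon and carries one hydrogen. C8, the other alkyne carbon, carries one carbon of a double bond, and that bond belongs to a chain which holds further double and triple bonds and ends in an alcohol group. N5 carries the cyclohexyl ring, N2 is the central azide nitrogen, and N6 is the terminal one. In the product, C4-N5 and C8-N6 are the new bonds.

In kind, the step is a cycloaddition of an azide to a terminal alkyne that gives the 1,4-triazole.

What should the barrier be, and how should the forming bonds compare? The forecaster had the drawings, the changing bonds, the method and the questions, and no number. The forecaster reasoned that the barrier would come chiefly from distortion. It expected the azide to bend away from linearity and the alkyne to bend at both carbons. The forecaster judged that the remote chain would have almost no electronic effect. The forecaster expected the vinyl group on C8 to conjugate with the alkyne and lower the barrier slightly. The forecaster also expected C4-N5 to be the more advanced of the forming bonds. It reasoned that C4 would be less hindered and N5 more nucleophilic. It expected the vinyl group to preserve alkyne character at C8, so C8-N6 should be the less advanced bond. Both geometries and energies were taken from OrbMol v2 (a neural network potential). The potential approximates ωB97M-V/def2-TZVPD. A small network trained on similar steps at the potential's target DFT level corrected geometries and energies alike.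

So what must be checked first? The distances between the reacting atoms. The optimised structure has 2.08 Å for C4-N5 and 2.22 Å for C8-N6 at the saddle point. The forecast of 2.08 Å for C4-N5 is exactly the calculated value. For the other forming bond, the forecast of 2.20 Å for C8-N6 is 0.02 Å shorter than the calculated value. Against these stand a C4-N5 distance of 1.35 Å at the path's product end and a C8-N6 distance of 1.36 Å at the end of the path.

Distances leave the bonding itself open, and that needs its own measure. For what comes next, GFN2-xTB yielded charges and Wiberg bond orders. The forming bonds show C4-N5 with a bond order of 0.28 at the saddle point and C8-N6 with a bond order of 0.23. What of the bonds that lose order? The alkyne carbons have C4-C8 with a bond order of 2.52. The azide chain shows N5-N2 with a bond order of 1.46 and N2-N6 with a bond order of 2.10.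

Two questions remain: how high does the barrier lie, and where does the step finish? For the energies below, gas-phase electronic energy is meant, counted from the partners' complex. The computation returns a 25.0 kcal/mol barrier. The blind forecast of 22.0 kcal/mol for the barrier lies 3.0 kcal/mol under the calculated value. For the whole step, the computed figure is a reaction energy that comes to -67.0 kcal/mol between the minima at either end. The barrier counts from one arrangement and conformer of the partners, and a lower one may exist.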